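Student: Looking only at `CO[C:1](=[CH2:9])[O:6][CH2:3]/[CH:4]=[CH:8]/C(F)(F)F` and its product `CO[C:1]([CH2:9][C@H:8](C(F)(F)F)[CH:4]=[CH2:3])=[O:6]`, how high a barrier and what kind of transition state does one get for the boat path?

Tutor: Let us begin where the forecaster began. The forecaster pictured six electrons moving round a ring of six atoms in one motion. The atoms in question can be read off the drawing: C9, C1, O6, C3, C4 and C8 stand in a chain. O6-C3 breaks, C9-C8 forms, C1-O6 rises to a double bond and C3-C4 rises to a double bond, while C9-C1 drops to a single bond and C4-C8 drops to a single bond. C1 carries a methoxy group and C8 carries the trifluoromethyl group.

From these two groups the forecaster reasoned toward its energy. It reasoned that the methoxy group would push electron density toward C9 and would weaken the breaking bond as it stretches. The forecaster thought that this should make the climb easier than in an allyl vinyl ether lacking such a group. It reasoned that the trifluoromethyl group would make C8 a more willing partner for C9. The forecaster argued that the boat shape would cost something against a chair, so that part of the benefit of the methoxy group would be spent again. On geometry, the forecaster expected a stretched arrangement of the two changing bonds, with the carbon-oxygen bond clearly elongated and the two carbon ends still well apart. As for position, the forecaster expected a saddle point midway between the two sides.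

Now the calculation, starting with geometry. The optimised saddle point, a boat ring of six atoms, has a single imaginary frequency of 469i cm-1. Across the gap between the two carbon ends it shows a C9-C8 distance of 2.49 Å at the transition state. The forecast of 2.35 Å for C9-C8 came out 0.14 Å too short, which counts as a hit. The other changing bond started from an O6-C3 distance of 1.41 Å at the reactant end of the path, and the saddle point has an O6-C3 distance of 1.84 Å at the transition state. On that length, the forecast of 2.05 Å for O6-C3 came out 0.21 Å too long.

How far have the bonds come? A word on definitions: bond orders are Wiberg bond orders in the IAO basis and charges are IAO charges. By that measure C9-C8 stands at 25% of its change in bond order at the transition state, and O6-C3 stands at 47% of its change in bond order. Averaged, the two forming and breaking bonds have made 36% of their change in bond order on average. The blind forecast that the transition state would be central does not hold: this is an early transition state.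

That leaves the energy, and a convention is needed for it: what follows is enthalpy at B3LYP-D3(BJ)/def2-SVP in the gas phase wherever nothing else is named, with each barrier counted from the reactant at its lowest located minimum. The whole step comes with a -35.7 kcal/mol reaction energy in enthalpy between the separate, relaxed molecules of the two sides at B3LYP-D3(BJ)/def2-SVP in the gas phase. The climb to the boat saddle point is a 21.9 kcal/mol barrier in enthalpy above the reactant at its lowest located minimum at B3LYP-D3(BJ)/def2-SVP in the gas phase. For the height of the climb, the blind forecast of 28.0 kcal/mol for the barrier in enthalpy above the reactant at its lowest located minimum at B3LYP-D3(BJ)/def2-SVP in the gas phase came out 6.1 kcal/mol too high.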